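How far can the median of a class stand in for one of its members? The question has to be put to a definite case, and the case has to be read from its structures before a number is asked for.

The reactant is `C[C:3](=O)[NH:1]N[CH:9]=[O:8]`, an open chain in which the two nitrogen atoms are joined to one another; N1 carries the acetyl carbon C3, and the other nitrogen carries the formyl carbon C9 with its oxygen O8. The product is `C[C:3](=O)[O:8][CH:9]1N[NH:1]1`. What has to happen between the two drawings? N1-C9 forms, and that closes a ring of three atoms out of N1, its neighbouring nitrogen and C9. C3-O8 forms, and the acetyl group now hangs on oxygen. N1-C3 breaks. C9-O8 drops to a single bond. At the saddle point the reacting atoms N1, C3, O8 and C9 form a ring of four atoms.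

To what set of reactions does this one belong, and by what test?

The class is defined by the bonds that form, break and change their bond order (N1-C9 and C3-O8 form, N1-C3 breaks, and C9-O8 changes its bond order), by one reactant molecule and by the RGD1 data set, computed anew at B3LYP-D3(BJ)/def2-SVP; nothing else is shared by rule. The numbers of the class are counted over the 33 reactions of this class from the RGD1 data set that we have computed anew, each with a path of our own that joins its two ends.

Before an energy is named, its convention must be known: the level is ωB97M-V/def2-TZVP//B3LYP-D3(BJ)/def2-SVP in the gas phase and the energies are given in electronic energy, unless something else is named; a barrier is counted from the minimum at the reactant end of the path. What does the middle of the set look like, then? The count over the set yields a median barrier of the class of 67.8 kcal/mol in electronic energy above the minimum at the reactant end of the path. How wide is the spread around it? At one end stands a 10th-percentile barrier of the class of 59.5 kcal/mol. At the other end stands a 90th-percentile barrier of the class of 78.5 kcal/mol.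

A median that already contains the case tells nothing about the case. What does the card say when this reaction is taken out? Here the class card's estimate of 67.7 kcal/mol for the barrier in electronic energy above the minimum at the reactant end of the path at ωB97M-V/def2-TZVP//B3LYP-D3(BJ)/def2-SVP in the gas phase, made without this reaction, came out 3.7 kcal/mol too low. One miss is one miss; what does the same procedure do over the whole set? The count yields a mean absolute error of 6.2 kcal/mol for the card's own estimate of the barrier in electronic energy (the median of the other members), each member left out in turn.

Now the reaction's own energies. For the climb, the calculation finds a barrier of 71.4 kcal/mol in electronic energy above the minimum at the reactant end of the path at ωB97M-V/def2-TZVP//B3LYP-D3(BJ)/def2-SVP in the gas phase. And where does the path end? The two minima are separated by a reaction energy of 29.0 kcal/mol in electronic energy between the minima at the two ends of the path at ωB97M-V/def2-TZVP//B3LYP-D3(BJ)/def2-SVP in the gas phase.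

Can the card also place the atoms at the saddle point? The set has a median N1-C9 length of 1.49 Å at the transition states of the class and a median N1-C3 length of 1.72 Å, and for the bond to oxygen a 10th-percentile C3-O8 length of 1.60 Å. The optimised saddle point of this reaction has lengths of 1.49 Å for N1-C9 and 1.89 Å for C3-O8 and 1.75 Å for N1-C3 at the transition state. For the ring-closing bond, the class card's estimate of 1.49 Å for N1-C9 at the transition state, made without this reaction, came out exactly right. For the bond to oxygen, the class card's estimate of 1.81 Å for C3-O8 at the transition state, made without this reaction, came out 0.08 Å too short. For the bond that is given up, the class card's estimate of 1.72 Å for N1-C3 at the transition state, made without this reaction, came out 0.03 Å too short.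

Lengths alone do not say how far a bond has changed, and a measure has to be named for that: the bond orders are of Wiberg's kind, in the IAO basis, at B3LYP-D3(BJ)/def2-SVP. Which of the two new bonds has come further? By that measure, at the transition state, C3-O8 is less advanced than N1-C9. And how does the ring-closing bond stand against the breaking one? Here at the transition state, N1-C9 is further along than N1-C3. Where on the path does the saddle point lie? By the same measure, this is a central transition state.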